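`C=[C:5](C)[N:9](O)[CH2:1][N:6](C)C`

In the reactant, C5 carries a methylene end and a methyl group and is bonded to N9, a nitrogen that also carries a hydroxy group; N9 is linked through the methylene carbon C1 to N6, a nitrogen with two methyl groups: `C=[C:5](C)[N:9](O)[CH2:1][N:6](C)C>>O[N:9]=[CH2:1].C=[C:5](C)[N:6](C)C`.

A class here gathers steps in which the same bonds change; in this step a carbon-nitrogen bond forms, two carbon-nitrogen bonds break and a carbon-nitrogen single bond becomes a double bond; its fellow members are steps that start from one molecule, from a public data set, recomputed here.

In the steps of one class the same bonds change and the same ones share an atom; the members have at most 10 non-hydrogen atoms.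

C1 is the one carbon between the two nitrogens and bears two hydrogens, C5 is an alkene carbon with no hydrogen, and no atom carries a formal charge as drawn. The step splits this one molecule in two. The C5-N9 bond breaks and the N6-C1 bond breaks; these two bonds share no atom. The N6-C5 bond forms and joins the two ends of the chain of C5, N9, C1 and N6. At the saddle point these reacting atoms form a ring of four atoms. One product is formaldehyde oxime `[CH2:1]=[N:9]O`, in which the C1-N9 bond rises to a double bond and N9 bears C1 and the hydroxy group. The other is the enamine `C=[C:5](C)[N:6](C)C`, in which C5 bears N6 in place of N9, and N6 bears C5 and the two methyl groups.

Measured from the minimum at the reactant end of the path, the two barriers share one level, B3LYP-D3(BJ)/def2-SVP, which also gave geometries and harmonic frequencies; the gas counts as ideal, 1 atm, 298.15 K; in this class one molecule passes through the saddle point.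

Zero-point energy, thermal enthalpy and entropy all change on the way up; the first two changes, and minus the temperature times the third, make the electronic barrier a free energy of activation.

In free energy the barrier of this step reads 64.3 kcal/mol, in electronic energy 64.0 kcal/mol: they differ by the correction, +0.3 kcal/mol.

Four in five of 156 counted steps of the class show a correction from -3.6 kcal/mol to -0.6 kcal/mol, median -1.9 kcal/mol; this step's correction lies over that range.

With 1.9 kcal/mol taken off, the electronic barrier met the barrier in free energy within 1.7 kcal/mol in at least four of five counted steps; the same serves for a further step of the class.

On this step the rule predicts 62.1 kcal/mol, the calculation finds 64.3 kcal/mol, 2.2 kcal/mol away, outside the margin.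

How often such an estimate holds was counted on some computed cases of the class; for further cases it may hold less often.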